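Question: follow the step `O=[N+]([O-])c1ccc([C:9]#[N+:4][CH2-:6])cc1.N#C/[CH:7]=[CH:8]/C#N>>N#C[C@@H:7]1[C:9](c2ccc([N+](=O)[O-])cc2)=[N:4][CH2:6][C@H:8]1C#N` along its path, and state where its transition state lies and how high its barrier stands.

Answer: at the reactant end stand two separate molecules, `O=[N+]([O-])c1ccc([C:9]#[N+:4][CH2-:6])cc1` and `N#C/[CH:7]=[CH:8]/C#N`. In the molecule with the nitro group, C9 carries a benzene ring and is drawn with a triple bond to N4. N4 bears a formal positive charge and is joined to the methylene end C6, which bears a formal negative charge. In the other molecule, C7 and C8 are joined by a double bond, and each of these two carbons carries a cyano group and one hydrogen. As drawn, from left to right, this step is a 1,3-dipolar cycloaddition of a nitrile ylide to an alkene.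

The product side shows `N#C[C@@H:8]1[CH2:6][N:4]=[C:9](c2ccc([N+](=O)[O-])cc2)[C@H:7]1C#N`, which holds a five-membered ring with one nitrogen atom in it. Going round that ring, the atoms run C9, N4, C6, C8, C7. Reading the two sides against each other, two bonds form: C9-C7 and C6-C8. C7-C8 drops to a single bond. Between C9 and N4 the drawing shows a triple bond on the reactant side and a double bond on the product side. The formal charges on N4 and C6 are gone from the product as drawn. C9 still carries its benzene ring there, and C7 and C8 each still carry a cyano group. The benzene ring and the nitro group are drawn alike on both sides, and in the product C7 and C8 are drawn as stereocentres.

The level is B3LYP-D3(BJ)/def2-SVP in the gas phase, the energies are given in electronic energy and a barrier is counted from the complex of the two partners, unless something else is named. Charges are IAO charges and bond orders are Wiberg bond orders in the IAO basis.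

Where on the path does the transition state lie? The transition state is reached at 26% of the stretch of the path in which the bonds change.

How high does it stand? The calculation gives a barrier of 1.7 kcal/mol at B3LYP-D3(BJ)/def2-SVP in the gas phase, in electronic energy, above the complex of the two partners. Beside it stands a barrier of 1.4 kcal/mol at ωB97M-V/def2-TZVP//B3LYP-D3(BJ)/def2-SVP in the gas phase, in electronic energy, above the complex of the two partners.

How far have the two forming bonds changed at that saddle point? At the transition state the two forming bonds stand, on average, at 18% of their change in bond order; under 40% counts as early and over 60% as late, so it is early; the per cent of the stretch measures something else, the place on the way. The path runs in one stage.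

The atoms to look at along the way are the two pairs C9, C7 and C6, C8. For these pairs, once 50% of the stretch of the path in which the bonds change lies behind, the electronic energy at B3LYP-D3(BJ)/def2-SVP in the gas phase has come to 3.1 kcal/mol below the complex of the two partners; C9-C7 measures 2.16 Å (bond order 0.47), C6-C8 measures 2.21 Å (0.49). Staying with the same four carbons, once 96% of that stretch lies behind, the energy has come to -42.5 kcal/mol; C9-C7 measures 1.72 Å (bond order 0.86), C6-C8 measures 1.66 Å (0.90).

Finally, the point at 96% of that stretch is not the path's end: its energy stands 15.1 kcal/mol above the minimum at the product end of the path. The step as drawn has a reaction energy of -57.6 kcal/mol at B3LYP-D3(BJ)/def2-SVP in the gas phase, in electronic energy, between the minima at the two ends of the path. B3LYP-D3(BJ)/def2-SVP puts this step's reaction energy too high: on the same geometries ωB97M-V/def2-TZVP gives -70.0 kcal/mol.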